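Which bonds have to be made and broken in `N#CC[C@H:5]1[CH2:9][C:3](=O)[CH2:1]1>>N#CC[CH:5]=[CH2:1].O=[C:3]=[CH2:9]`?

As drawn, from left to right, this step is a [2+2] cycloreversion of a cyclobutanone to a ketene and an alkene.

Which ones change? C9-C5 breaks and C1-C3 breaks. C9-C3 rises to a double bond, and C5-C1 rises to a double bond.

What does the ring carry? `N#CC[CH:5]1[CH2:9][C:3](=O)[CH2:1]1` is a ring of four carbons. C3 bears the carbonyl oxygen and stands between the methylene carbons C1 and C9. C5, across the ring from C3, bears one hydrogen and a cyanomethyl group.

What comes away from the ring? C3 and C9 make up the ketene `C=C=O`. C5 and C1 make up the alkene `[CH2:1]=[CH:5]CC#N`. In the alkene, C1 is the methylene end and C5 the substituted end.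

A barrier is counted from the reactant at its lowest located minimum; the geometries are those optimised in the gas phase, and a solvent model enters by single-point energies on them; barriers are told in electronic energy, at B3LYP-D3(BJ)/def2-SVP.

For this step a barrier of 51.7 kcal/mol in a conductor-like polarizable continuum model of acetonitrile stands beside one of 52.4 kcal/mol in the SMD (solvation model based on density) continuum model of acetonitrile; the shift with the change of model is +0.7 kcal/mol.

In the class as counted, 53 steps, this change of model moves the barrier by +1.1 kcal/mol in the median; +0.8 kcal/mol to +1.4 kcal/mol covers eight of ten steps; this step is one of the counted; it lies below that span.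

When a further step of the class is taken up, to get the barrier in the SMD model of acetonitrile, add 1.1 kcal/mol to the one in the conductor-like model of acetonitrile; the margin that goes with the estimate is 0.3 kcal/mol, the farthest that the span runs from its median; the margin tells how well the one model's barrier can stand in for the other's, nothing on either model's accuracy.

Carried out on this step, the rule gives 51.7 kcal/mol plus 1.1 kcal/mol, that is 52.8 kcal/mol; in the SMD model of acetonitrile the calculation finds 52.4 kcal/mol; the two lie 0.4 kcal/mol apart, outside the margin; the barrier in the conductor-like model of acetonitrile, left as it is, lies 0.7 kcal/mol from the value computed in the SMD model of acetonitrile.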